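How high is the barrier of the step `CC(=O)OC[S:9]C.C1CC1[C:2](=[O:3])[O:5][OH:8]>>CC(=O)OC[S@:9](C)=[O:8].C1CC1[C:2]([OH:3])=[O:5]`, and how does that number change with the zero of the count and with the level of theory?

On the left, S9 carries a methyl group and a methylene group, and that methylene carbon bears the oxygen of an acetate ester. The peroxide chain with O8-O5 stands on C2, which also holds the doubly bonded O3 and a cyclopropyl ring, and H8 sits on O8. On the right, O8 stands on S9 and the former H8 stands on O3. Hence S9-O8 and H8-O3 form, and O8-H8 and O8-O5 break. At C2, O5-C2 rises to a double bond and C2-O3 drops to a single bond.

The step drawn here, read from left to right, is an oxidation of a sulfide or thiophene at sulfur by a peracid.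

The forecaster reasoned that the ester oxygen would draw some electron density from S9 through the methylene carbon and leave the sulfur a slightly weaker nucleophile. The forecaster expected the cost of the step to lie mainly in stretching O8-O5 and organising the move of H8, and it reasoned that the weakened sulfur would add a little to that barrier. It reasoned that trading the weak O8-O5 bond for a very strong S9-O8 bond would make the step strongly exothermic.

Unless something else is named, an energy here is an electronic energy at ωB97M-V/def2-TZVP on geometries from B3LYP-D3(BJ)/def2-SVP in the gas phase, and a barrier is counted from the separated molecules. The step then has a barrier of 15.1 kcal/mol in electronic energy above the separated molecules at ωB97M-V/def2-TZVP//B3LYP-D3(BJ)/def2-SVP in the gas phase. The blind forecast of 16.0 kcal/mol for the barrier in electronic energy above the separated molecules at ωB97M-V/def2-TZVP//B3LYP-D3(BJ)/def2-SVP in the gas phase lies 0.9 kcal/mol over the calculated value and counts as a hit.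

The same saddle point also has a barrier of 22.9 kcal/mol in electronic energy above the complex of the two partners at ωB97M-V/def2-TZVP//B3LYP-D3(BJ)/def2-SVP in the gas phase. How far apart do the two zeros lie on the energies of the geometry optimisation? Counted from the complex of the two partners the barrier in electronic energy at B3LYP-D3(BJ)/def2-SVP in the gas phase is 12.2 kcal/mol higher than counted from the separated molecules. The depth of the complex is no sharp number here: in a double-zeta basis close partners borrow each other's basis functions, and that lowers both the complex and the transition state by a few kcal/mol against the separated molecules.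

Next comes the level of theory, with the geometries kept and the energy method exchanged. The barrier in electronic energy above the separated molecules in the gas phase, always with the saddle point and the minima on both sides as optimised at B3LYP-D3(BJ)/def2-SVP, comes to 2.2 kcal/mol at B3LYP-D3(BJ)/def2-SVP, 3.2 kcal/mol at B3LYP-D3(BJ)/6-31G(d), 15.5 kcal/mol at M06-2X/6-311+G(d,p), 13.1 kcal/mol at ωB97X-D/6-311+G(d,p) and 15.1 kcal/mol at ωB97M-V/def2-TZVP. For the first comparison, going from B3LYP-D3(BJ)/def2-SVP to B3LYP-D3(BJ)/6-31G(d)//B3LYP-D3(BJ)/def2-SVP, in electronic energy in the gas phase, moves the barrier, counted from the separated molecules, by 1.0 kcal/mol, which counts as about the same. For the second, going from B3LYP-D3(BJ)/def2-SVP to ωB97X-D/6-311+G(d,p)//B3LYP-D3(BJ)/def2-SVP, in electronic energy in the gas phase, raises the barrier, counted from the separated molecules, by 10.9 kcal/mol. For the third, going from B3LYP-D3(BJ)/def2-SVP to M06-2X/6-311+G(d,p)//B3LYP-D3(BJ)/def2-SVP, in electronic energy in the gas phase, raises the barrier, counted from the separated molecules, by 13.3 kcal/mol.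

Where does the step lead? The two sides differ by a reaction energy of -40.1 kcal/mol in electronic energy between the separate, relaxed molecules of the two sides at ωB97M-V/def2-TZVP//B3LYP-D3(BJ)/def2-SVP in the gas phase. The blind forecast of -62.0 kcal/mol for the reaction energy in electronic energy between the separate, relaxed molecules of the two sides at ωB97M-V/def2-TZVP//B3LYP-D3(BJ)/def2-SVP in the gas phase lies 21.9 kcal/mol under the calculated value. The path has a reaction energy of -47.2 kcal/mol in electronic energy between the minima at the two ends of the path at ωB97M-V/def2-TZVP//B3LYP-D3(BJ)/def2-SVP in the gas phase. It also has a reaction energy of -38.2 kcal/mol in electronic energy between the minima at the two ends of the path at B3LYP-D3(BJ)/def2-SVP in the gas phase.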